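I start with what is drawn. The open chain is `C/[N:5]=[C:3](N)/[C:2](N)=[CH:6]\N`. N5 carries a methyl group and is doubly bonded to C3. C3 bears an amino group and is singly bonded to C2. C2 bears another amino group and is doubly bonded to C6. C6 has one hydrogen and a third amino group. So I have a chain of four atoms, N5, C3, C2, C6, with a double bond at each end.

The product is `C[N:5]1[C:3](N)=[C:2](N)[CH:6]1N`. It is a ring of four atoms. I list what has to happen. C6-N5 forms. C2-C6 drops to a single bond. C3-C2 rises to a double bond. C3-N5 drops to a single bond. Nothing breaks. At the saddle point the reacting atoms form a ring of four atoms.

What would one expect from the drawings alone? The forecaster reasoned that the two ends of the chain join while the two double bonds rearrange into one. It thought that the amino groups and the imine nitrogen would make the chain ends polar, and that this should ease the closure somewhat. Against that, the forecaster reasoned that the small ring and the lost conjugation would make the closure costly, so the barrier should stay high. The forecaster pictured a saddle point that would look like the product, with the chain ends already close, and so it guessed a late one. It expected a single smooth motion, with no intermediate and no plateau on the way.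

Now I walk the path. I fix my terms before any number: by bond order is meant the Wiberg bond order in the IAO basis, by charge the IAO charge. And the energies need a convention: the level is B3LYP-D3(BJ)/def2-SVP in the gas phase and the energies are given in electronic energy, unless something else is named; a barrier is counted from the minimum at the reactant end of the path.

I commit to watching one thing, the contact between the two chain ends. I look near the start of the stretch: at 4% of the stretch of the path in which the bonds change the electronic energy at B3LYP-D3(BJ)/def2-SVP in the gas phase is 38.5 kcal/mol above the minimum at the reactant end of the path, with C6-N5 at 2.49 Å (bond order 0.10).

Next I want the top of the profile. Where do the chain ends stand there? In the calculation, at 45% of that stretch the energy is 52.0 kcal/mol, with C6-N5 at 2.17 Å (bond order 0.39). I note the place of the saddle point as well: the transition state lies at 45% of the stretch of the path in which the bonds change.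

How high is the climb? The path's own level yields a barrier in electronic energy above the minimum at the reactant end of the path at B3LYP-D3(BJ)/def2-SVP in the gas phase that comes to 52.0 kcal/mol. A single-point check on the same geometry returns a barrier in electronic energy above the minimum at the reactant end of the path at ωB97M-V/def2-TZVP//B3LYP-D3(BJ)/def2-SVP in the gas phase that comes to 51.8 kcal/mol.

One more marker for the new bond: C6-N5 is half changed at 52% of the stretch of the path in which the bonds change.

Now I settle the accounts, one at a time. On the height: the blind forecast of 36.0 kcal/mol for the barrier in electronic energy above the minimum at the reactant end of the path at B3LYP-D3(BJ)/def2-SVP in the gas phase lies 16.0 kcal/mol under the calculated value. The blind forecast that the transition state would be late does not hold: judged by how far the bond changes have come, the transition state is central. As for the course of the path, the forecast that the path would run in one stage holds: the path has a single stage.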